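The forecaster saw the drawn structures, the bonds that change, the level and the medium. It saw no number of the calculation: no energy, no length, no charge.

The step as drawn is `C[C:3](C)=[S+:4][O-:1].c1csc([C:8]#[CH:2])c1>>C[C:3]1(C)[S:4][O:1][CH:2]=[C:8]1c1cccs1`. As drawn, from left to right, this step is a 1,3-dipolar cycloaddition of a sulfine (a thiocarbonyl oxide) to an alkyne. Partner A is `C[C:3](C)=[S+:4][O-:1]`, which bears O1, C3 and S4, and partner B is `[CH:2]#[C:8]c1cccs1`, which bears C2 and C8.

What can be read off these drawings? C3 carries two methyl groups and is doubly bonded to S4, and S4 bears O1. As drawn, S4 has a formal positive charge and O1 a formal negative one. On the other molecule, C8 carries the thiophene ring, and C2 is the terminal alkyne carbon with one hydrogen. Two bonds form, C3-C8 and O1-C2, and a five-membered ring closes that holds C3, S4, O1, C2 and C8.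

How high should the barrier be? The forecaster reasoned that an alkyne would be a less willing partner than an alkene because the triple bond would have to bend. It reasoned that the two methyl groups on C3 would add to the cost. The forecaster expected limited help from the thiophene ring on C8. The forecaster inferred a figure for the barrier from these considerations.

How long should the two forming bonds be at the transition state? The forecaster expected C3-C8 to be the longer one because the methyl groups on C3 would meet the ring on C8. The forecaster pictured the small O1 reaching the more accessible C2, and it expected O1-C2 to be the shorter one.

Where should the transition state stand on the path? The forecaster reasoned that both new bonds would be roughly equally far on. It concluded that the transition state would be central.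

Now the calculation. How many saddle points lie between the separated molecules and the ring? The path has a single stage, and its saddle point has a single imaginary frequency of 476i cm-1. Two atom pairs share the motion of that mode. C3-C8 makes up 29% of the stretching of the two forming bonds in the imaginary mode, and O1-C2 makes up 71% of the stretching of the two forming bonds in the imaginary mode.

How much energy is at stake? Unless something else is named, an energy here is an electronic energy at ωB97M-V/def2-TZVP on geometries from B3LYP-D3(BJ)/def2-SVP in the gas phase, and a barrier is counted from the separated molecules. Across the whole step the calculation places a reaction energy of -46.7 kcal/mol in electronic energy between the separate, relaxed molecules of the two sides at ωB97M-V/def2-TZVP//B3LYP-D3(BJ)/def2-SVP in the gas phase.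

What does it cost to bring the two molecules into the shape of the saddle point? The electronic distortion energy of partner A at B3LYP-D3(BJ)/def2-SVP in the gas phase, 14.0 kcal/mol, is larger than that of partner B, 10.1 kcal/mol. The 14.0 kcal/mol of electronic energy to distort partner A, the 10.1 kcal/mol of electronic energy to distort partner B and the electronic interaction energy of -12.1 kcal/mol between them add up to the barrier of 12.0 kcal/mol in electronic energy above the separated molecules at B3LYP-D3(BJ)/def2-SVP in the gas phase.

How high is the barrier across the methods of the calculation? With the saddle point and the minima on both sides kept as optimised at B3LYP-D3(BJ)/def2-SVP, the barrier in electronic energy above the separated molecules in the gas phase comes to 12.0 kcal/mol at B3LYP-D3(BJ)/def2-SVP, 12.0 kcal/mol at B3LYP-D3(BJ)/6-31G(d), 24.4 kcal/mol at M06-2X/def2-TZVP, 11.4 kcal/mol at PBE0-D3(BJ)/def2-SVP and 24.4 kcal/mol at ωB97M-V/def2-TZVP. The blind forecast of 23.0 kcal/mol for the barrier in electronic energy above the separated molecules at ωB97M-V/def2-TZVP//B3LYP-D3(BJ)/def2-SVP in the gas phase lies 1.4 kcal/mol under the calculated value and counts as a hit.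

Next, the geometry of the saddle point. The optimised structure has C3-C8 at 2.53 Å at the transition state. The forecast of 2.35 Å for C3-C8 is 0.18 Å shorter than the calculated value.

The carbon-oxygen contact is the other new bond in this ring. Here the structure has O1-C2 at 1.87 Å. The forecast of 2.05 Å for O1-C2 is 0.18 Å longer than the calculated value. For scale, the ring at the far end of the path has C3-C8 at 1.53 Å at the product end of the path and O1-C2 at 1.35 Å.

What do the electrons say about these contacts? Bond orders are Wiberg bond orders in the IAO basis and charges are IAO charges, at B3LYP-D3(BJ)/def2-SVP. The new bonds stand at a bond order of 0.22 for C3-C8 at the transition state and a bond order of 0.45 for O1-C2. The bonds that the partners bring along stand at a bond order of 1.34 for C3-S4, a bond order of 2.35 for C8-C2 and a bond order of 1.07 for S4-O1.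

Which way does charge move between the partners? The frontier orbitals come first. The gap from the HOMO of partner B to the LUMO of partner A at B3LYP-D3(BJ)/def2-SVP, 4.5 eV, is smaller than the gap from the HOMO of partner A to the LUMO of partner B at B3LYP-D3(BJ)/def2-SVP, 5.1 eV. In the calculation, partner A has given up 0.05 e of charge at the transition state, and partner B has taken up 0.05 e of charge at the transition state.

How far along the path does the saddle point stand? C3-C8 has covered 23% of the way to its product bond order at the transition state, and O1-C2 has covered 40% of the way to its product bond order. The new bonds are thus less evenly advanced than the forecaster expected, with O1-C2 further on. On average the two forming bonds stand at 32% of their change in bond order. The blind forecast that the transition state would be central does not hold: the saddle point is early.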